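The groups at the reacting atoms can be read straight off the drawing: `[cH:7]1[cH:6][n:11][n:3][cH:2][n:8]1.CC(C)(C)[CH:5]=[CH2:4]>>CC(C)(C)[C@H:5]1[C@@H:6]2[CH:7]=[N:8][C@@H:2]([N:3]=[N:11]2)[CH2:4]1`. The step drawn here, read from left to right, is a Diels-Alder reaction of an azine with an alkene. The azine on the left is a six-membered ring of three nitrogens and three carbons, with N3 and N11 side by side and N8 set apart from them. Each ring carbon carries one hydrogen. C2 stands between N3 and N8, and C6 stands between N11 and C7. In the alkene, C4 is a methylene end with two hydrogens, and C5 carries one hydrogen and a tert-butyl group. On the right there is one molecule, a bicyclic adduct that holds every atom of both partners. Two new bonds appear, C6-C5 and C2-C4, and no bond between two atoms is gone. C2 and C6 are now the bridgeheads, each with its hydrogen, and three bridges of two atoms each join them: N3 and N11, N8 and C7, C4 and C5. C5-C4 drops to a single bond. N11-N3 rises to a double bond. C7-N8 rises to a double bond. C6-N11, N3-C2, C7-C6 and C2-N8 each drop to a single bond. Each reaction energy is taken between the separate, relaxed molecules of the two sides; electronic energies in the gas phase are used throughout; one set of geometries, optimised at B3LYP-D3(BJ)/def2-SVP, serves both levels. At B3LYP-D3(BJ)/def2-SVP this step's reaction energy is -15.2 kcal/mol; at B3LYP-D3(BJ)/def2-TZVP it is -9.3 kcal/mol: a shift of +5.9 kcal/mol. Over 586 counted steps of this class, the shift has a median of +6.0 kcal/mol, eight of ten from +5.1 kcal/mol to +7.5 kcal/mol; this step is among those counted and lies inside that span. On a further step of the class, add 6.0 kcal/mol to the value at B3LYP-D3(BJ)/def2-SVP, and the result estimates that step's reaction energy at B3LYP-D3(BJ)/def2-TZVP, usually to within 1.5 kcal/mol, that span's farthest reach from its median; what the margin covers is the shift's spread among the counted steps, not the error of either level. On this step: -15.2 kcal/mol plus 6.0 kcal/mol gives -9.2 kcal/mol; the calculation at B3LYP-D3(BJ)/def2-TZVP has -9.3 kcal/mol, a gap of 0.1 kcal/mol, inside the margin.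

How often such an estimate holds was counted on some computed cases of the class; for further cases it may hold less often.

B3LYP-D3(BJ)/def2-TZVP puts this step's reaction energy too high: on the same geometries ωB97M-V/def2-TZVP gives -18.4 kcal/mol.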